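`c1cncc(/[C:2](=[CH:4]/[CH:3]=[CH2:6])[CH:1]=[CH2:5])c1`

A pyridine ring sits on C2 in the reaction as drawn, `c1cncc(/[C:2](=[CH:4]/[CH:3]=[CH2:6])[CH:1]=[CH2:5])c1>>c1cncc([C:2]2=[CH:1][CH2:5][CH2:6][CH:3]=[CH:4]2)c1`. The step drawn here, read from left to right, is a 6 pi electrocyclic ring closure.

The reactant, `[CH2:6]=[CH:3]/[CH:4]=[C:2](\[CH:1]=[CH2:5])c1cccnc1`, is an open chain of six carbons, running C5, C1, C2, C4, C3, C6. Three double bonds lie along this chain: C1-C5, C4-C2 and C6-C3. The single bonds C2-C1 and C3-C4 stand between them, so double and single bonds alternate from one end of the chain to the other. The pyridine ring is bonded to C2 through the ring carbon meta to its nitrogen, and C2 carries no hydrogen. C1, C3 and C4 each bear one hydrogen. C5 and C6 are the two methylene ends of the chain, each with two hydrogens and no substituent. Across the C4-C2 double bond, the drawing places C1 and C3 cis to each other, and this puts the pyridine ring trans to C3.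

One new bond forms in this step: C6-C5, between the two methylene ends. C6-C3, C4-C2 and C1-C5 each drop to a single bond, while C3-C4 and C2-C1 each rise to a double bond. The bonds of the pyridine ring appear on neither side of this list of changes. The product, `[CH:3]1=[CH:4][C:2](c2cccnc2)=[CH:1][CH2:5][CH2:6]1`, contains a new six-membered carbon ring, in which C5 and C6 are neighbouring ring methylene carbons and C2 bears the pyridine ring.

Geometries from B3LYP-D3(BJ)/def2-SVP; on them electronic energies in the gas phase, barriers from the reactant at its lowest located minimum. This step's barrier reads 26.5 kcal/mol at B3LYP-D3(BJ)/def2-SVP and 27.4 kcal/mol at B3LYP-D3(BJ)/def2-TZVP, a move by +0.9 kcal/mol. Among the 171 steps of its class computed alike the median move is +0.6 kcal/mol; between +0.1 kcal/mol and +1.0 kcal/mol lie eight of ten: this step lies inside that span. A next step of this class computed alike: its barrier at B3LYP-D3(BJ)/def2-SVP plus the class's median, give or take 0.5 kcal/mol, is what to expect at B3LYP-D3(BJ)/def2-TZVP: it held in eight of ten or more of these steps. On this step itself 26.5 kcal/mol with the median added gives 27.1 kcal/mol, 0.3 kcal/mol from the 27.4 kcal/mol at B3LYP-D3(BJ)/def2-TZVP: within that allowance.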